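Two molecules stand at the start of every path here: the diene `C=C/C=C/OC(C)=O` and the dienophile `C=C(F)C=O`. With labels on the reacting atoms, one of the paths is drawn as `CC(=O)O/[CH:3]=[CH:9]/[CH:2]=[CH2:7].O=C[C:1](F)=[CH2:8]>>CC(=O)O[C@H:3]1[CH:9]=[CH:2][CH2:7][CH2:8][C@@:1]1(F)C=O`. C3 carries the ester oxygen and C7 is the methylene end of the diene; C1 carries the fluorine and the formyl group, and C8 is the methylene end of the dienophile. Four rival paths leave from this one pair, and the fork has two branchings.

The first branching lies in the bonds. Two bonds form on every path, and there are two ways to pair the ends. The ortho paths make C7-C8 and C3-C1. The meta paths make C7-C1 and C3-C8. Either way a ring of six atoms closes, in which C2-C9 rises to a double bond, while C7-C2, C9-C3 and the bond between C1 and C8 each drops to a single bond. On the ortho paths C1 and C3 end up as neighbours in the ring; on the meta paths C8 stands between them.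

The second branching leaves the bonds alone and goes by name: each pairing of the ends has an endo and an exo path, with the formyl group as the reference for the two names. The products are the endo ortho ring `CC(=O)O[C@H]1C=CCC[C@@]1(F)C=O`, the endo meta ring `CC(=O)O[C@@H]1C=CC[C@](F)(C=O)C1`, the exo meta ring `CC(=O)O[C@H]1C=CC[C@](F)(C=O)C1` and the exo ortho ring `CC(=O)O[C@@H]1C=CCC[C@@]1(F)C=O`. Three things are open. How high is each barrier? Does the pairing of the ends or the endo and exo name separate the barriers? On each path, do the two new bonds grow evenly?

By bond order is meant the Wiberg bond order in the IAO basis, by charge the IAO charge, at B3LYP-D3(BJ)/def2-SVP. How far have the two forming bonds come at each transition state? For the ortho pairing, C7-C8 with C3-C1, on average the two forming bonds stand at 32% of their change in bond order at the transition state of the endo ortho path, and on average the two forming bonds stand at 33% of their change in bond order at the transition state of the exo ortho path. For the meta pairing, C7-C1 with C3-C8, on average the two forming bonds stand at 34% of their change in bond order at the transition state of the endo meta path, and on average the two forming bonds stand at 34% of their change in bond order at the transition state of the exo meta path. Seen against the whole path, the transition state is early in all four paths.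

How high are the barriers? Here the level is ωB97M-V/def2-TZVP//B3LYP-D3(BJ)/def2-SVP in the gas phase, energies are told in electronic energy and a barrier is measured from the separated molecules, save where something else is named. The calculation places the four paths in rising order of the barrier in electronic energy above the separated molecules at ωB97M-V/def2-TZVP//B3LYP-D3(BJ)/def2-SVP in the gas phase: the endo meta path, 16.3 kcal/mol, and the endo ortho path, 16.9 kcal/mol, and the exo meta path, 16.9 kcal/mol, about the same; the exo ortho path, 18.7 kcal/mol.

Can the two endo paths be told apart? The barrier in electronic energy above the separated molecules at ωB97M-V/def2-TZVP//B3LYP-D3(BJ)/def2-SVP in the gas phase of the endo ortho path and that of the endo meta path lie 0.6 kcal/mol apart, which counts as about the same. The endo meta path and the endo ortho path lie too close to name a winner. Two further pairs remain to be set beside the endo meta path. The barrier in electronic energy above the separated molecules at ωB97M-V/def2-TZVP//B3LYP-D3(BJ)/def2-SVP in the gas phase of the exo meta path and that of the endo meta path lie 0.6 kcal/mol apart, which counts as about the same. Against the exo ortho path, the barrier in electronic energy above the separated molecules at ωB97M-V/def2-TZVP//B3LYP-D3(BJ)/def2-SVP in the gas phase of the endo meta path lies 2.4 kcal/mol below that of the exo ortho path.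

What separates the transition states in their shape? Do the two forming bonds of a path stand level with each other? The measure for this is the synchronicity, and the calculation arranges the paths in rising order of the synchronicity at the transition state: the endo ortho path, 0.50, and the exo ortho path, 0.52, about the same; the endo meta path, 0.74, and the exo meta path, 0.75, about the same.

Which bond has come further on each path? On the ortho paths the choice lies between C7-C8 and C3-C1. At the transition state of the endo ortho path, C7-C8 is further along than C3-C1, and at the transition state of the exo ortho path, C7-C8 is further along than C3-C1. On the meta paths the choice lies between C7-C1 and C3-C8. At the transition state of the endo meta path, C7-C1 is less advanced than C3-C8, and at the transition state of the exo meta path, C3-C8 is further along than C7-C1.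

How does charge sit on the four forming ends? Take the two endo paths, which share a name and differ in the pairing. The diene ends show a charge of -0.25 e on C7 at the transition state of the endo ortho path and a charge of 0.07 e on C3. The dienophile ends show a charge of -0.27 e on C8 and a charge of 0.21 e on C1. In the other pairing, the diene ends show a charge of -0.27 e on C7 at the transition state of the endo meta path and a charge of 0.08 e on C3. Its dienophile ends show a charge of -0.30 e on C8 and a charge of 0.23 e on C1.

What waits at the far end of each path? Each path closes on its own ring. For these rings the calculation comes to a reaction energy on the endo ortho path of -48.1 kcal/mol in electronic energy between the separate, relaxed molecules of the two sides at ωB97M-V/def2-TZVP//B3LYP-D3(BJ)/def2-SVP in the gas phase. Next stands a reaction energy on the endo meta path of -49.0 kcal/mol in electronic energy between the separate, relaxed molecules of the two sides at ωB97M-V/def2-TZVP//B3LYP-D3(BJ)/def2-SVP in the gas phase. Then comes a reaction energy on the exo meta path of -47.6 kcal/mol in electronic energy between the separate, relaxed molecules of the two sides at ωB97M-V/def2-TZVP//B3LYP-D3(BJ)/def2-SVP in the gas phase. Beside it stands a reaction energy on the exo ortho path of -47.1 kcal/mol in electronic energy between the separate, relaxed molecules of the two sides at ωB97M-V/def2-TZVP//B3LYP-D3(BJ)/def2-SVP in the gas phase.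

The barriers can also be read from the energies of the geometry optimisations. The endo paths show a barrier on the endo ortho path of 8.5 kcal/mol in electronic energy above the separated molecules at B3LYP-D3(BJ)/def2-SVP in the gas phase and a barrier on the endo meta path of 9.3 kcal/mol in electronic energy above the separated molecules at B3LYP-D3(BJ)/def2-SVP in the gas phase. The exo paths show a barrier on the exo meta path of 10.4 kcal/mol in electronic energy above the separated molecules at B3LYP-D3(BJ)/def2-SVP in the gas phase and a barrier on the exo ortho path of 10.2 kcal/mol in electronic energy above the separated molecules at B3LYP-D3(BJ)/def2-SVP in the gas phase.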